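`COCC(C)(C)[C@:6]1([Cl:2])[N:1]=[N:3]1`

C6 is bonded to both ring nitrogens, N1 and N3, and also bears a chlorine, Cl2, and a carbon with no hydrogen on it, which holds two methyl groups and a methoxymethyl arm. The oxygen of that arm lies three bonds from C6. The step as drawn is `COCC(C)(C)[C@:6]1([Cl:2])[N:1]=[N:3]1>>COCC(C)(C)[C:6][Cl:2].[N:1]#[N:3]`. The step drawn here, read from left to right, is a loss of dinitrogen from a diazirine to a carbene. The left side is one molecule, `COCC(C)(C)[C:6]1([Cl:2])[N:1]=[N:3]1`, with a three-membered ring made of one carbon and two nitrogens. Neither nitrogen in that ring bears any group, and the ring carbon bears no hydrogen. The right side holds two molecules. One is the carbene `COCC(C)(C)[C:6][Cl:2]`, in which C6 has two bonds, no hydrogen and no formal charge. The other is dinitrogen, `[N:1]#[N:3]`, in which N1 and N3 are bonded to nothing but each other. The two bonds that break are C6-N1 and C6-N3, and with them the ring is gone. N1-N3 is drawn as a double bond on the left and as a triple bond on the right. The product side has no bond between atoms that stand unbonded on the left, and the chlorine is on C6 on both sides. Each reaction energy is the difference between the separate, relaxed molecules of the two sides: what the product side has, less what the reactant side has; the class is one in which one molecule becomes two; geometries, harmonic frequencies and energies are all computed at B3LYP-D3(BJ)/def2-SVP in the gas phase. The correction of this step is -3.8 kcal/mol: its reaction energy is 16.3 kcal/mol in electronic energy and 12.5 kcal/mol with zero-point energy. Every vibration keeps some energy even at absolute zero, its zero-point energy; where one molecule splits, some of its vibrations turn into translation and rotation of the two parts, which takes from the product side's zero-point energy. Over all 8,144 computed steps in which one molecule becomes two, whatever their class, none larger than 24 non-hydrogen atoms, the correction has a median of -3.8 kcal/mol, and four in five lie between -5.0 kcal/mol and -2.4 kcal/mol; so a step of no known class is estimated by its electronic reaction energy less 3.8 kcal/mol, with 1.4 kcal/mol as the margin. Counting this class alone, 107 steps give a median correction of -4.1 kcal/mol, four in five between -4.4 kcal/mol and -3.2 kcal/mol; this step's own correction lies inside that range. The class's rule gives a further step's reaction energy with zero-point energy as its electronic reaction energy less 4.1 kcal/mol, give or take 0.9 kcal/mol, as far as that range reaches from the median; the margins told here describe the correction's spread, not the reaction energy's accuracy. On this step the rule by the count of molecules gives 12.5 kcal/mol, which is the computed value to the tenth. By the class's median, 16.3 kcal/mol less 4.1 kcal/mol, the estimate for this step is 12.2 kcal/mol: a gap of 0.3 kcal/mol to the computed 12.5 kcal/mol, inside the class's margin of 0.9 kcal/mol; here the coarser rule comes nearer. With the geometries unchanged, a better level, ωB97M-V/def2-TZVP, gives this step an electronic reaction energy of +10.0 kcal/mol.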